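A forecaster had the structures in hand, along with the bonds that change, the level and the medium, but no number from any calculation. The reaction as drawn is `c1(c2oc(n(c2ccc1)C[C:9]([O-:1])=O)=O)-c1ccc(C(F)(F)F)cc1.[CH3:4][Br:8]>>[C:9](Cn1c(oc2c1cccc2-c1ccc(C(F)(F)F)cc1)=O)(=O)[O:1][CH3:4].[Br-:8]`. As drawn, the step is a displacement of halide from an alkyl halide by a carboxylate. In the drawing, O1 is the charged oxygen of the carboxylate, at the end of the side chain on the ring nitrogen. C4 is the methyl carbon and Br8 is the bromine on it. O1-C4 forms and C4-Br8 breaks.

The forecaster pictured the oxygen attacking the methyl carbon from the side opposite the bromine, in one step. The forecaster judged the carboxylate to be a fairly weak nucleophile. It thought the ring nitrogen on the neighbouring carbon would weaken it a little further. It reasoned that a good leaving group and an open methyl carbon would put the transition state close to the energy of the separated partners. The forecaster pictured the two partners first held together in a well, and it expected the barrier to be the climb out of that well. The forecaster expected the step to release energy, since a bromide ion should hold a methyl group less strongly than a carboxylate would. The forecaster concluded that the transition state should be somewhat early. The carbon-bromine bond should be stretched only in part, and the forming oxygen-carbon bond should be long compared with the same bond in the product ester.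

Now the calculation. A neural network potential named OrbMol v2 provided the geometries and energies. Throughout, barriers count from the complex of both partners, in gas-phase free energy (298 K, 1 atm, Grimme's treatment of low modes), unless noted. This step has a barrier of 15.7 kcal/mol. The blind guess of 14.0 kcal/mol for the barrier was 1.7 kcal/mol too low. A single initial conformer stands behind the barrier.

Next comes the geometry around the methyl carbon, where the calculation returns O1-C4-Br8 at 176° in the transition structure. The charges and the Wiberg bond orders come from GFN2-xTB. The three bonds around the reacting oxygen and carbon carry an O1-C4 bond order of 0.32 at the transition state, a C4-Br8 bond order of 0.58 and a C9-O1 bond order of 1.41. Between the two partners, the substrate has given up charge at the saddle point, and the bromomethane has taken up charge at the transition state.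

Then the distances. The bond to bromine comes with C4-Br8 at 1.97 Å at the start of the path and C4-Br8 at 2.40 Å in the transition structure. The guess of 2.30 Å for C4-Br8 lay 0.10 Å too short. The new bond to oxygen shows an O1-C4 length of 1.43 Å at the path's product end and O1-C4 at 2.00 Å at the saddle. The forecast of 2.02 Å for O1-C4 lay 0.02 Å too long. The potential imitates ωB97M-V/def2-TZVPD.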